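Notes to self, groups at the reacting atoms, straight off the drawing: `C/[N:6]=[C:8](\c1ccc([N+](=O)[O-])cc1)[O:5][C:4](C)=O>>C[N:6]([C:8](c1ccc([N+](=O)[O-])cc1)=[O:5])[C:4](C)=O`. The step drawn here, read from left to right, is a Mumm rearrangement.

On the left, C8 carries a phenyl ring with a nitro group para to it, a double bond to N6 and a single bond to O5. N6 has a methyl group as its other substituent, giving it two carbon neighbours. O5 links C8 to C4. C4 is an acetyl carbon: it bears a methyl group and a doubly bonded oxygen of its own. In this molecule N6 and O5 are the two heteroatom neighbours of C8, and C4 is attached to O5 alone of the pair.

The right side is one molecule as well, an isomer of the left one, and its centre is N6. That nitrogen holds three carbons: the methyl carbon, C8 and C4. It carries no hydrogen. Seen from N6, the two acyl arms differ in what they bear: C8 has the nitro-substituted phenyl ring, C4 has a methyl group.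

One bond is new on the product side: N6-C4 forms. One bond is gone: O5-C4 breaks. C4 passes from O5 to N6. C8-O5 rises to a double bond, and C8-N6 drops to a single bond. O5 has C8 as its only neighbour on the right. The drawing has one carbonyl group on the left, at C4, and two on the right, at C4 and C8.

One set of geometries, optimised at B3LYP-D3(BJ)/def2-SVP, serves both levels; electronic energies in the gas phase are used throughout; each reaction energy is taken between the reactant and the product, each at its lowest located minimum. For this step the calculation gives a reaction energy of -17.0 kcal/mol at B3LYP/def2-SVP and of -18.0 kcal/mol at B3LYP-D3(BJ)/def2-SVP: the reaction energy shifts by -1.0 kcal/mol. For this class (147 counted steps), the median shift is -2.5 kcal/mol and eight of ten fall between -3.3 kcal/mol and -1.1 kcal/mol; this step, one of those counted, lies over that span. As to a further step of the class, the estimate of the reaction energy at B3LYP-D3(BJ)/def2-SVP is the value at B3LYP/def2-SVP less 2.5 kcal/mol, usually to within 1.4 kcal/mol (how far the span above reaches from its median); such a margin covers the move from one level to the other and says nothing of the error left at the second. Applied to this step, the rule turns -17.0 kcal/mol into -19.5 kcal/mol (less 2.5 kcal/mol); at B3LYP-D3(BJ)/def2-SVP the calculation gives -18.0 kcal/mol, 1.5 kcal/mol away, outside the margin.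

How often such an estimate holds was counted on some computed cases of the class; for further cases it may hold less often.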